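Which bonds have to be made and which broken in `CC(C)[N:5]=[N+:9]=[N-:4].c1coc(C[C:7]#[CH:3])n1>>CC(C)[n:5]1[n:9][n:4][cH:3][c:7]1Cc1ncco1`?

The step drawn here, read from left to right, is a 1,3-dipolar cycloaddition of an azide to an alkyne.

Two bonds form, N5-C7 and N4-C3, and no atom leaves its partner: N5-N9, N9-N4 and C7-C3 are multiple bonds in the reactants and become ring bonds of the triazole. Take the azide next. N5 carries the isopropyl group and is joined by a double bond to the central N9, which bears the formal positive charge, and N9 is joined by a double bond to the terminal N4, which bears the formal negative charge. In the alkyne, C3 is the terminal carbon and bears a hydrogen. C7 is the inner carbon and bears a methylene group, which links it to the oxazole ring at the carbon between that ring's oxygen and nitrogen. The new bonds pair the isopropyl-bearing N5 with the methylene-bearing C7, and the terminal N4 with the hydrogen-bearing C3. The product ring runs N5, N9, N4, C3, C7 and closes back to N5.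

The structures are the gas-phase ones throughout, and a solvent model is laid on them in single-point calculations; as its zero a barrier has the separated molecules; one level serves throughout, B3LYP-D3(BJ)/def2-SVP, and the energies are electronic. For this step a barrier of 10.3 kcal/mol in the gas phase stands beside one of 12.9 kcal/mol in a conductor-like polarizable continuum model of acetonitrile; the shift with the change of medium is +2.6 kcal/mol. Among the steps counted for the class, 486 in all, eight of ten shifts lie from +1.0 kcal/mol to +3.1 kcal/mol, around a median of +2.0 kcal/mol; this step is one of the counted; it lies within that span. For a further step that belongs to this class, add 2.0 kcal/mol to its barrier in the gas phase to estimate the one in the conductor-like model of acetonitrile; the margin that goes with the estimate is 1.1 kcal/mol, the span's greatest distance from the median; the margin is on the shift alone, not on how true the continuum model is; more than half of the median shift is margin here (1.1 kcal/mol of 2.0 kcal/mol): the direction carries to a further step, the size much less so. With this step's own numbers the rule reads 10.3 kcal/mol plus 2.0 kcal/mol, or 12.3 kcal/mol, while the conductor-like model of acetonitrile gives 12.9 kcal/mol, and that leaves 0.6 kcal/mol, inside the margin; with nothing added the gap would be 2.6 kcal/mol.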